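In this step of the ester-bearing triazine with the alkynyl ketone, what sits at the reacting atoms, and which bonds are made and lost?

Let us take it slowly, from the drawing, where each reacting atom carries its label: `COC(=O)[c:2]1nc[cH:6][n:8][n:1]1.CC(=O)[C:5]#[CH:7]>>COC(=O)[c:2]1nc[cH:6][c:5](C(C)=O)[cH:7]1.[N:8]#[N:1]`.

As drawn, from left to right, this step is a Diels-Alder reaction of a triazine or pyridazine with an alkyne in which dinitrogen leaves in the same kinetic step.

From the saddle point the path followed at this level leads down to the aromatic ring and dinitrogen and passes the bicyclic adduct's geometry without stopping at a minimum.

On the left stand two molecules. The first, `COC(=O)[c:2]1nc[cH:6][n:8][n:1]1`, is a six-membered ring holding three nitrogens and three carbons. A methyl ester group sits on C2, and the carbon across the ring, C6, carries one hydrogen. N1 and N8 are neighbours in the ring, with no substituent on either. The second, `[CH:7]#[C:5]C(C)=O`, is an alkyne with its triple bond between C5 and C7: C5 carries an acetyl group, and C7, the terminal carbon, carries one hydrogen.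

On the right stand two molecules as well. One is `COC(=O)c1cc(C(C)=O)ccn1`, a pyridine, whose six-membered ring holds five carbons and one nitrogen. The other is `N#N`, dinitrogen.

Two bonds are new on the product side: C2-C7 forms, joining the ester-bearing carbon to the terminal alkyne carbon, and C6-C5 forms, joining the acetyl-bearing carbon to C6. Two bonds are gone: C2-N1 breaks and N8-C6 breaks. N1 and N8 leave the ring still bonded to each other, now through a triple bond, and C5 and C7 take their place in the ring, the C5-C7 triple bond becoming an aromatic bond. C7, with its hydrogen, lies between the ester-bearing C2 and the acetyl-bearing C5.

Both reaction energies are taken between the separate, relaxed molecules of the two sides, the reactant side's energy being taken off the product side's; the class is one in which two molecules become two others; a single level serves throughout, B3LYP-D3(BJ)/def2-SVP in the gas phase, for geometries and harmonic frequencies too; 298.15 K, every species an ideal gas at 1 atm.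

A correction of +5.2 kcal/mol leads from this step's reaction energy of -108.8 kcal/mol in electronic energy to -103.6 kcal/mol in free energy.

This correction is made of +1.7 kcal/mol in zero-point energy and thermal enthalpy and +3.5 kcal/mol in the entropy term.

Over 2,071 computed steps of every class in which two molecules become two others (up to 23 non-hydrogen atoms), +1.9 kcal/mol is the median correction, and from +0.1 kcal/mol to +3.7 kcal/mol lie four in five; so a step of no known class is estimated by its electronic reaction energy plus 1.9 kcal/mol, with 1.8 kcal/mol as the margin. A step run backwards has the opposite correction, though, so that estimate holds only for steps like those counted.

Narrowed to this class (156 counted steps) the median correction is +3.9 kcal/mol and four in five fall between +2.1 kcal/mol and +4.9 kcal/mol; this step's own correction lies over that range.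

To estimate the reaction energy in free energy of a further step of this class, add 3.9 kcal/mol to its electronic reaction energy and allow 1.8 kcal/mol, that range's farthest reach from its median; a margin here is on the correction alone, not on the reaction energy's own accuracy.

On this step, by the count of molecules alone, -108.8 kcal/mol plus 1.9 kcal/mol gives -106.9 kcal/mol, 3.3 kcal/mol from the computed -103.6 kcal/mol: outside the count's margin of 1.8 kcal/mol.

With the class known, -108.8 kcal/mol plus 3.9 kcal/mol comes to -104.9 kcal/mol, which leaves 1.3 kcal/mol to the computed -103.6 kcal/mol, inside the class's margin of 1.8 kcal/mol; of the two the class's rule lands nearer; a step beyond the end of the class's range that lies nearer the median can still lie inside the class's margin, which is that range's longer side.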